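For the step `[CH:3]#[N+:1][CH2-:7].CO/[CH:5]=[CH:2]/C>>CO[C@H:5]1[CH:3]=[N:1][CH2:7][C@@H:2]1C`, which bonds change between which atoms, and what barrier does the calculation give for it and for a next step of its class?

In the alkene `CO/[CH:5]=[CH:2]/C` the two carbons of the double bond are C5 and C2. C5 bears a methoxy group and one hydrogen, C2 a methyl group and one hydrogen, and the methoxy and methyl groups stand trans across C5-C2 as drawn. The other molecule, `[CH:3]#[N+:1][CH2-:7]`, is a chain of three heavy atoms: C3, N1 and C7. C3 bears one hydrogen and is joined to N1 by a triple bond. N1 carries the formal positive charge. C7 is a methylene carbon and carries the formal negative charge. The step drawn here, read from left to right, is a 1,3-dipolar cycloaddition of a nitrile ylide to an alkene.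

C3 and C7 are the reacting ends of the ylide, and C5 and C2 are the reacting carbons of the alkene. Two bonds form. C3-C5 forms between the ylide carbon with one hydrogen and the alkene carbon with the methoxy group. C7-C2 forms between the methylene end and the alkene carbon with the methyl group. C5-C2 drops to a single bond. The product `CO[C@H:5]1[CH:3]=[N:1][CH2:7][C@@H:2]1C` is a neutral ring of five atoms, with a double bond between C3 and N1 in place of the triple bond and with both formal charges gone. C5 now bears the methoxy group and C2 the methyl group, each with one hydrogen, and each is a stereocentre with its configuration drawn.

Electronic energies in the gas phase, barriers from the separated molecules; both levels on geometries from B3LYP-D3(BJ)/def2-SVP. The barrier of this step: 10.2 kcal/mol at B3LYP-D3(BJ)/def2-SVP; 12.8 kcal/mol at ωB97M-V/def2-TZVP; the move, +2.6 kcal/mol. For that change the class's median is +2.7 kcal/mol over 104 steps computed alike; eight of ten lie between +2.2 kcal/mol and +3.2 kcal/mol; this step lies inside that span. What to allow for on a next step of this class computed alike: 0.5 kcal/mol around the barrier at B3LYP-D3(BJ)/def2-SVP with the class's median added, as in eight of ten or more of these steps. For this step the sum is 12.9 kcal/mol and the barrier at ωB97M-V/def2-TZVP 12.8 kcal/mol: 0.1 kcal/mol apart, within the allowance; without the median added the miss is 2.6 kcal/mol; this step is one of the 104 steps counted.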